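The bonds to make and break stand in `[H]/[N:7]=[CH:1]/C(O)[CH:8]([OH:4])[CH2:3]C>>C[CH2:3][CH:1](C(O)[CH:8]=[O:4])[NH2:7]`: C1-C3 and N7-H4 form, C8-C3 and O4-H4 break. The steps of its class are taken from two public data sets and computed anew: those in which the same pattern of bonds between the same elements forms, breaks and changes in order. The reactant, `[H]/[N:7]=[CH:1]/C(O)[CH:8]([OH:4])[CH2:3]C`, is an open chain of five carbons with no formal charge. At one end sits C1, a carbon with one hydrogen, double-bonded to N7, and N7 carries one hydrogen of its own, which makes this end an imine. The next carbon along has no label: it bears a hydroxyl group and a hydrogen, and none of its bonds change. Then comes C8, which bears one hydrogen, the hydroxyl oxygen O4 with its hydrogen H4, and C3. C3 is a methylene carbon, and the methyl group on it ends the chain. C1 and C8 are therefore one carbon apart, with the hydroxyl-bearing carbon between them.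

Two things have to travel in this step. C3 leaves C8 for C1 and takes its methyl group along, and H4 passes from O4 to N7. C8-O4 rises to a double bond, and C1-N7 drops to a single bond. At the saddle point the reacting atoms C1, C3, C8, O4, H4 and N7 form a ring of six atoms.

The product, `C[CH2:3][CH:1]([NH2:7])C(O)[CH:8]=[O:4]`, is again a chain of five carbons, now with an aldehyde at one end. C8 is the aldehyde carbon, with O4 as its carbonyl oxygen. C1 now bears an ethyl group, an amino group and one hydrogen.

On geometries from B3LYP-D3(BJ)/def2-SVP throughout: electronic energies in the gas phase, with barriers from the minimum at the reactant end of the path. This step's barrier is 60.9 kcal/mol at B3LYP/def2-SVP and 59.0 kcal/mol at B3LYP-D3(BJ)/def2-SVP: it moves by -1.9 kcal/mol. That move has a median of -0.7 kcal/mol in its class (31 steps computed alike) and runs from -1.4 kcal/mol to +0.1 kcal/mol in eight of ten: this step lies under the lower end of that span. What to allow for on a next step of this class computed alike: 0.8 kcal/mol around the barrier at B3LYP/def2-SVP with the class's median added, as in eight of ten or more of these steps. This step's own sum, 60.2 kcal/mol, misses its barrier at B3LYP-D3(BJ)/def2-SVP by 1.2 kcal/mol: more than the allowance; taken as it is, the barrier at B3LYP/def2-SVP misses that at B3LYP-D3(BJ)/def2-SVP by 1.9 kcal/mol; this step is one of the 31 steps counted.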